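I start from what the forecaster could see: the structures, the bonds that change, the level and the medium. It could see no number of the calculation. I take the same starting place. The step as drawn is `CC[N:6]=[N+:2]=[N-:1].C=CC(=O)[CH:8]=[CH2:7]>>C=CC(=O)[C@@H:8]1[N:1]=[N:2][N:6](CC)[CH2:7]1`. The step drawn here, read from left to right, is a 1,3-dipolar cycloaddition of an azide to an alkene. Partner A is `CC[N:6]=[N+:2]=[N-:1]`, which bears N1, N2 and N6, and partner B is `C=CC(=O)[CH:8]=[CH2:7]`, which bears C7 and C8.

I read the drawing. Partner A is a chain of three nitrogens, N1, N2 and N6, with an ethyl group on N6. N1 is the terminal nitrogen. Partner B is a ketone with two vinyl groups on its carbonyl carbon. One of them reacts. Its carbon C8 is joined to the carbonyl group, and its carbon C7 is the unsubstituted methylene end. The other vinyl group stays as drawn. Two bonds form: N6-C7 and N1-C8. A ring of five atoms closes, with N1, N2, N6, C7 and C8 as its members. The double bond C7-C8 drops to a single bond, and so does the double bond N6-N2.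

Now the forecast, one item at a time. The forecaster reasoned that the acyl group on C8 would make C7 the electrophilic end of the alkene. It reasoned that the strongest overlap would develop at N6-C7. The forecaster expected N6-C7 to be the shorter forming bond, with N1-C8 lagging. It judged that the ethyl group on N6 would not invert that ordering.

Then the height. The forecaster reasoned that the linear azide would have to bend and lose part of its delocalisation. The forecaster concluded that this cost would raise the barrier above the complex.

Last, the look of the saddle point. The forecaster pictured the ring as partly closed there. It concluded that the transition state would be central.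

I lay the calculation beside these items one by one. Unless something else is named, an energy here is an electronic energy at ωB97M-V/def2-TZVP on geometries from B3LYP-D3(BJ)/def2-SVP in the gas phase and a barrier is counted from the complex of the two partners. The path runs in one stage. The climb comes out as a 16.5 kcal/mol barrier at ωB97M-V/def2-TZVP//B3LYP-D3(BJ)/def2-SVP in the gas phase, in electronic energy, above the complex of the two partners. The blind forecast of 20.0 kcal/mol for the barrier in electronic energy above the complex of the two partners at ωB97M-V/def2-TZVP//B3LYP-D3(BJ)/def2-SVP in the gas phase came out 3.5 kcal/mol too high. I commit to that height and go on. Over the whole step I have a -26.0 kcal/mol reaction energy at ωB97M-V/def2-TZVP//B3LYP-D3(BJ)/def2-SVP in the gas phase, in electronic energy, between the minima at the two ends of the path.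

I look at the frontier orbitals. Partner A offers the HOMO of partner A at -7.0 eV at B3LYP-D3(BJ)/def2-SVP, and partner B offers the LUMO of partner B at -2.3 eV at B3LYP-D3(BJ)/def2-SVP. The gap from the HOMO of partner A to the LUMO of partner B at B3LYP-D3(BJ)/def2-SVP, 4.7 eV, is smaller than the gap from the HOMO of partner B to the LUMO of partner A at B3LYP-D3(BJ)/def2-SVP, 6.3 eV.

I move to the saddle point and take one forming bond at a time. The optimised structure has N6-C7 at 1.99 Å at the transition state. The forecast of 2.14 Å for N6-C7 came out 0.15 Å too long, which counts as a hit. The other forming bond has N1-C8 at 2.32 Å. The forecast of 2.32 Å for N1-C8 came out exactly right, which counts as a hit. The product shows the finished bonds, with N6-C7 at 1.46 Å at the product end of the path and N1-C8 at 1.50 Å.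

How far have the bonds come at the saddle point? Bond orders are Wiberg bond orders in the IAO basis and charges are IAO charges, at B3LYP-D3(BJ)/def2-SVP. The two new bonds show N6-C7 with a bond order of 0.43 at the transition state and N1-C8 with a bond order of 0.28. Among the bonds already present in the partners I find N6-N2 with a bond order of 1.41, C7-C8 with a bond order of 1.47 and N2-N1 with a bond order of 2.16. Now I convert to progress. N6-C7 stands at 43% of its change in bond order, and N1-C8 stands at 28% of its change in bond order. The two forming bonds have made 35% of their change in bond order on average. The blind forecast that the transition state would be central does not hold: the transition state is early.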